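`COC(=O)[C:3]([CH2:1][C@H:4](F)[CH:8]=[CH2:6])=[CH2:7]`

In this case the ester group sits on C3, which also carries the methylene end C7 and the methylene C1. The fluorine sits on C4, next to C1, and C4 also bears a vinyl group made up of C8 and the terminal C6. Read from C7 through C3, C1, C4 and C8 to C6, the chain has a double bond at each end. The step as drawn is `COC(=O)[C:3]([CH2:1][C@H:4](F)[CH:8]=[CH2:6])=[CH2:7]>>COC(=O)[C:3](=[CH2:1])[CH2:7][CH2:6]/[CH:8]=[CH:4]\F`. The step drawn here, read from left to right, is a Cope rearrangement. C6-C7 forms and C4-C1 breaks. C3-C7 and C6-C8 each drop to a single bond, while C1-C3 and C8-C4 each rise to a double bond. The ester group thus stays on C3, and the fluorine ends up on a carbon of the new double bond. At the saddle point the reacting atoms form a ring of six atoms, in the chair shape.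

How high does this saddle point lie above the reactant? How far does that figure move from one kind of energy to the next? And where does the step end?

What follows is electronic energy at ωB97M-V/def2-TZVP on geometries from B3LYP-D3(BJ)/def2-SVP in the gas phase, with each barrier counted from the reactant at its lowest located minimum, wherever nothing else is named. The calculation finds a barrier that comes to 34.9 kcal/mol above the reactant at its lowest located minimum, in electronic energy at ωB97M-V/def2-TZVP//B3LYP-D3(BJ)/def2-SVP in the gas phase. Next in the sequence stands a barrier that comes to 34.8 kcal/mol above the reactant at its lowest located minimum, in electronic energy with zero-point energy at ωB97M-V/def2-TZVP//B3LYP-D3(BJ)/def2-SVP in the gas phase. At the level of the geometries, the barrier, counted from the reactant at its lowest located minimum, moves by 0.1 kcal/mol when electronic energy with zero-point energy takes the place of electronic energy at B3LYP-D3(BJ)/def2-SVP in the gas phase: the two values count as about the same. Enthalpy brings a barrier that comes to 33.9 kcal/mol above the reactant at its lowest located minimum, in enthalpy at ωB97M-V/def2-TZVP//B3LYP-D3(BJ)/def2-SVP in the gas phase. Harmonic free energy brings a barrier that comes to 36.7 kcal/mol above the reactant at its lowest located minimum, in free energy (harmonic, 1 atm) at ωB97M-V/def2-TZVP//B3LYP-D3(BJ)/def2-SVP in the gas phase. At the level of the geometries, the barrier, counted from the reactant at its lowest located minimum, rises by 1.8 kcal/mol when free energy (harmonic, 1 atm) takes the place of electronic energy at B3LYP-D3(BJ)/def2-SVP in the gas phase.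

The treatment of low modes after Grimme places the entropy of each vibration between that of a harmonic oscillator and that of a free rotor, the softer the vibration, the closer to the rotor, and it leaves zero-point energy and enthalpy harmonic. This treatment brings a barrier that comes to 36.0 kcal/mol above the reactant at its lowest located minimum, in free energy (low modes after Grimme, 1 atm) at ωB97M-V/def2-TZVP//B3LYP-D3(BJ)/def2-SVP in the gas phase. The other standard state gives a barrier that comes to 36.7 kcal/mol above the reactant at its lowest located minimum, in free energy (harmonic, 1 M) at ωB97M-V/def2-TZVP//B3LYP-D3(BJ)/def2-SVP in the gas phase. With the low modes after Grimme, that standard state gives a barrier that comes to 36.0 kcal/mol above the reactant at its lowest located minimum, in free energy (low modes after Grimme, 1 M) at ωB97M-V/def2-TZVP//B3LYP-D3(BJ)/def2-SVP in the gas phase.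

The step has a reaction energy that comes to -1.3 kcal/mol between the minima at the two ends of the path, in electronic energy at ωB97M-V/def2-TZVP//B3LYP-D3(BJ)/def2-SVP in the gas phase. The calculation also holds a reaction energy that comes to -2.2 kcal/mol between the minima at the two ends of the path, in electronic energy at B3LYP-D3(BJ)/def2-SVP in the gas phase.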